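`C[C:7](=O)[CH2:2][CH2:6]C(N)O`

Read the bonds C7-H6, C6-H6 and C2-C7 off this reaction: `C[C:7](=O)[CH2:2][CH2:6]C(N)O>>NC(O)[CH:6]=[CH2:2].C[CH:7]=O`. In this step a carbon-hydrogen bond forms, a carbon-carbon bond breaks, a carbon-hydrogen bond breaks and a carbon-carbon single bond becomes a double bond; the steps of its class, steps that start from one molecule, taken from two public data sets and computed anew, all share this pattern of bonds between the same elements. The class takes in which changing bonds share an atom and leaves out all else in a structure; in size the members go up to 10 non-hydrogen atoms. The starting material is one open chain of five carbons. C7 is a ketone carbon: it carries a methyl group, a double bond to oxygen and a single bond to C2. C2 is a methylene group that stands between C7 and C6. C6 is a methylene group too, and H6 is one of its two hydrogens. The remaining neighbour of C6 is a carbon that bears an amino group and a hydroxyl group. C7 has no hydrogen of its own in the starting material. C6 and C7 are not bonded to each other; both are joined to C2, so H6 sits on a carbon one atom removed from C7. C7-H6 forms, C6-H6 breaks, C2-C7 breaks, and C6-C2 rises to a double bond. At the saddle point the reacting atoms C7, C2, C6 and H6 form a ring of four atoms. The chain ends up as two molecules. One is acetaldehyde, where C7 now bears the former H6 in place of C2. The other is an alkene with a methylene end: C2 has its new double bond to C6, and C6 now bears one hydrogen and the carbon with the amino and hydroxyl groups. The two barriers told here count from the minimum at the reactant end of the path; in this class one molecule passes through the saddle point; all at B3LYP-D3(BJ)/def2-SVP in the gas phase, the geometries and harmonic frequencies too. The energy that vibrations keep at absolute zero, the zero-point energy, differs between starting point and saddle point: that difference is added to the electronic barrier. This step has an electronic barrier of 75.7 kcal/mol; with zero-point energy it stands at 72.9 kcal/mol: a correction of -2.8 kcal/mol. -3.7 kcal/mol is the median correction over 270 of the class's steps, and -5.7 kcal/mol to -2.9 kcal/mol holds four in five of them; the step told here lies over that range. With only the electronic barrier of a further step in hand: take off 3.7 kcal/mol, keep 2.0 kcal/mol as margin; at least four of five counted steps lay inside. Applied here the rule yields 72.0 kcal/mol, the calculation 72.9 kcal/mol; that leaves 0.9 kcal/mol, which is inside the margin; the margin is the greater distance from the median to an end of the range, so a step past the end nearer the median may still fall inside it.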